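A: Start with the aryl groups in `[Pd+:3](<-[P:2](C1CCCCC1)(C1CCCCC1)C1CCCCC1)(<-[OH:1][B-:6]1(OCCO1)[c:4]1ccc(cc1)F)[c:5]1cc(cnc1O)C(Nc1ccc(C)cc1)=O>>[Pd:3](<-[P:2](C1CCCCC1)(C1CCCCC1)C1CCCCC1)(<-[OH:1][B:6]1OCCO1)([c:4]1ccc(cc1)F)[c:5]1c(ncc(C(=O)Nc2ccc(cc2)C)c1)O`.

B: C5 belongs to a pyridine ring and sits directly on Pd3. That ring has a hydroxy group on the carbon between C5 and the ring nitrogen, and it also carries an amide whose nitrogen holds a para-tolyl group. C4 belongs to a para-fluorophenyl ring and sits on B6.

A: What else is on the metal?

B: Pd3 also holds P2 and O1, each through an arrow, with both electrons coming from the donor atom. P2 belongs to tricyclohexylphosphine. O1 carries a hydrogen and links the metal to B6.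

A: And on boron?

B: B6 holds O1, C4 and the oxygens of an ethylene glycol ring. The plus charge sits on Pd3 and the minus charge on B6, while the end form carries no charges.

A: Which group moves?

B: What happens here is an aryl transfer from boron to palladium (a transmetalation). The traveller is the fluorophenyl ring, while the pyridine ring stays on the metal. Pd3-C4 forms and C4-B6 breaks.

A: Where do the shapes and energies come from?

B: The neural network potential OrbMol v2 gave coordinates and energies.

A: The drawing leaves the path open. How far is C4 from the metal at the outset?

B: C4 already touches Pd3 at the start, though the drawing shows no bond between the two. Pd3-C4 is 2.15 Å at the saddle, against 2.37 Å in the form it leaves and 2.03 Å in the form it reaches.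

A: How far has boron let go by the top?

B: In the form it leaves C4-B6 is 1.64 Å, at the transition state 1.99 Å. The total of the angles between the oxygens at B6 reads 341° at the saddle point, against 324° in the form it leaves and 360° in the form it reaches. B6-O1 comes to 1.46 Å at the transition state, against 1.56 Å in the form it leaves and 1.39 Å in the form it reaches.

A: How is the metal arranged at the top?

B: At the saddle point C4 stands opposite P2, and O1 opposite C5. The angle C5-Pd3-C4 moves from 106° in the form it leaves to 91° at the saddle point and to 85° in the form it reaches.

A: Does O1 stay on Pd3 during the climb?

B: Pd3-O1 is 2.12 Å in the form it leaves and 2.16 Å at the transition state.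

A: What was that model trained on?

B: The potential stands in for ωB97M-V with def2-TZVPD.

A: How do we count the energies?

B: The scale is gas-phase electronic energy, from the starting form, except where stated.

A: What does the step cost?

B: The climb carries an 11.7 kcal/mol barrier in electronic energy. One starting conformer underlies the barrier.

A: And in free energy?

B: The same climb comes with a free energy barrier of 11.2 kcal/mol at 298 K (Grimme's treatment of low modes).

A: Where does the step finish?

B: Counted from the start, the final form is 1.2 kcal/mol lower in electronic energy. The free energy of the step at 298 K comes to -1.7 kcal/mol. The final form sits behind a barrier of 12.9 kcal/mol in electronic energy for the way back.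

A: How much of the whole chemistry does this cover?

B: This is one step of the cycle, from a complex taken as formed.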